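In `C[C@:4]1([CH:3]=O)C[CH-:7][NH+:2]=[N:6]1` the ring is five-membered. C4 is a quaternary ring carbon that carries a methyl group and the formyl carbon C3, and it is bonded to N6. N6 is drawn with a double bond to N2, which bears a hydrogen and a formal positive charge. N2 is in turn bonded to C7, a ring carbon with one hydrogen and a formal negative charge. A methylene group joins C7 back to C4 and closes the ring. The product `C[C:4]1=[N:6][NH:2][CH:7]([CH:3]=O)C1` keeps the same five ring atoms, but the formyl group now stands on C7, both formal charges are gone, and N2 keeps its hydrogen.

Reading one drawing against the other gives the changes. C4-C3 breaks, so the formyl group leaves the quaternary carbon. C7-C3 forms, so the same group arrives at the carbon that was drawn as the carbanion. C4-N6 rises to a double bond, and the double bond drawn between the two nitrogen atoms becomes a single one. The whole reaction is `C[C@:4]1([CH:3]=O)C[CH-:7][NH+:2]=[N:6]1>>C[C:4]1=[N:6][NH:2][CH:7]([CH:3]=O)C1`. At the saddle point the reacting atoms C4, C3 and C7, together with the methylene carbon, form a ring of four atoms.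

The saddle point and the minima on both sides of it were optimised once, and every other level of theory is a single point on those geometries. For the energies, the level is B3LYP-D3(BJ)/def2-SVP in the gas phase and the energies are given in electronic energy, unless something else is named; a barrier is counted from the minimum at the reactant end of the path. Two things are open. How high is the barrier for the migration of the formyl group from C4 to C7? By how much does that number differ when the level is exchanged?

The shifts come first, starting with the level that keeps the basis set of the geometry optimisation. In the calculation, going from B3LYP-D3(BJ)/def2-SVP to B3LYP/def2-SVP//B3LYP-D3(BJ)/def2-SVP, in electronic energy in the gas phase, moves the barrier, counted from the minimum at the reactant end of the path, by 0.1 kcal/mol, which counts as about the same. The next two levels share a basis set of their own. For one of them, going from B3LYP-D3(BJ)/def2-SVP to M06-2X/def2-TZVP//B3LYP-D3(BJ)/def2-SVP, in electronic energy in the gas phase, moves the barrier, counted from the minimum at the reactant end of the path, by 0.3 kcal/mol, which counts as about the same. For the other, going from B3LYP-D3(BJ)/def2-SVP to ωB97M-V/def2-TZVP//B3LYP-D3(BJ)/def2-SVP, in electronic energy in the gas phase, moves the barrier, counted from the minimum at the reactant end of the path, by 0.6 kcal/mol, which counts as about the same.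

The barriers themselves are taken in the same order of levels: on the geometries optimised at B3LYP-D3(BJ)/def2-SVP, the saddle point's and those of the minima on both sides, the barrier in electronic energy above the minimum at the reactant end of the path in the gas phase comes to 21.6 kcal/mol at B3LYP-D3(BJ)/def2-SVP, 21.7 kcal/mol at B3LYP/def2-SVP, 21.3 kcal/mol at M06-2X/def2-TZVP and 20.9 kcal/mol at ωB97M-V/def2-TZVP.

For the energy between reactant and product, the geometry's own level yields a reaction energy of -23.1 kcal/mol in electronic energy between the minima at the two ends of the path at B3LYP-D3(BJ)/def2-SVP in the gas phase. The single points start with a reaction energy of -23.9 kcal/mol in electronic energy between the minima at the two ends of the path at B3LYP/def2-SVP//B3LYP-D3(BJ)/def2-SVP in the gas phase. Next comes a reaction energy of -25.6 kcal/mol in electronic energy between the minima at the two ends of the path at M06-2X/def2-TZVP//B3LYP-D3(BJ)/def2-SVP in the gas phase. The remaining level has a reaction energy of -26.3 kcal/mol in electronic energy between the minima at the two ends of the path at ωB97M-V/def2-TZVP//B3LYP-D3(BJ)/def2-SVP in the gas phase.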